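Which bonds have to be made and broken in `CC[C:4]#[N+:5][CH-:7]/[C:8](C)=[N:9]/c1cccc(C#N)c1>>CC[c:4]1[n:5][cH:7][c:8](C)[n:9]1-c1cccc(C#N)c1`, and what does its barrier come to in two kinds of calculation?

As drawn, from left to right, this step is a ring closure of a C-imidoyl nitrile ylide to an imidazole.

C4-N9 is the bond to be made, and the drawing shows no bond that breaks. The reacting part of the reactant is a chain running C4, N5, C7, C8, N9, so the bond has to join its two ends. At one end, C4 carries an ethyl group and is triply bonded to N5. N5 holds the formal positive charge, and its neighbour C7, which carries one hydrogen, holds the formal negative charge, so the molecule as a whole is neutral. C7 is singly bonded to C8, which carries a methyl group and is doubly bonded to N9 at the other end. N9 carries a phenyl ring with a cyano group meta to the nitrogen. In the drawing of the product with alternating bonds, C4-N5 is a double bond, C7-C8 rises to a double bond and C8-N9 drops to a single bond. What is new is a ring of five atoms closed by C4-N9, in which N9 has three bonds to carbon, C4 stands between the two ring nitrogens, and the formal charges on N5 and C7 are gone.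

Gas phase, electronic energies, barriers from the reactant at its lowest located minimum; the geometries come from B3LYP-D3(BJ)/def2-SVP.

From B3LYP-D3(BJ)/def2-SVP to ωB97M-V/def2-TZVP this step's barrier goes from 1.1 kcal/mol to 0.8 kcal/mol: by -0.3 kcal/mol.

Computed alike, 77 steps of its class show a median move of -0.5 kcal/mol; the middle eight tenths reach from -1.1 kcal/mol to +1.0 kcal/mol: this step lies inside that span.

At -0.5 kcal/mol the class's median move adds little, so the allowance matters most; take the barrier at B3LYP-D3(BJ)/def2-SVP of a next step computed alike and add the median of its class; the barrier at ωB97M-V/def2-TZVP should lie within 1.5 kcal/mol of that: for eight of ten or more of the counted steps the allowance was enough.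

This step's own barriers, 1.1 kcal/mol at B3LYP-D3(BJ)/def2-SVP and 0.8 kcal/mol at ωB97M-V/def2-TZVP, differ by 0.3 kcal/mol; the median puts the sum at 0.6 kcal/mol, a distance of 0.2 kcal/mol: within the allowance.

The 77 steps counted do not include this step.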